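`CC(=O)[C:2]#[N+:7][N-:4]C.C[CH:8]=[O:3]`

Five atoms make up the ring in which the bonds change: C2, N7, N4, C8 and O3. The reaction as drawn is `CC(=O)[C:2]#[N+:7][N-:4]C.C[CH:8]=[O:3]>>CC(=O)[C:2]1=[N:7][N:4](C)[C@@H:8](C)[O:3]1`. The step drawn here, read from left to right, is a 1,3-dipolar cycloaddition of a nitrile imine to a carbonyl group. Of the two molecules, partner A is `C[N-:4][N+:7]#[C:2]C(C)=O`, which bears C2, N4 and N7, and partner B is `C[CH:8]=[O:3]`, which bears O3 and C8.

Look at what sits on these atoms. In partner A, C2 carries an acetyl group and N4 a methyl group, with N7 between them; N7 bears the formal plus charge and N4 the formal minus charge. In partner B, C8 carries a methyl group and a hydrogen, and it is double-bonded to O3. Two bonds form, C2-O3 and N4-C8, and they close the ring. Nothing in the drawing breaks outright: C2-N7 drops from a triple to a double bond, and O3-C8 drops to a single bond.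

That leaves plain questions for anyone planning this step. Do both new bonds come in one go, or is there a stop on the way? How far apart are the reacting atoms at the top of the climb? How high is that climb, and which partner pays for the bending?

On the first question, the calculation finds that the path runs in one stage. The optimised saddle point, with a single imaginary frequency of 298i cm-1, has C2-O3 at 2.11 Å and N4-C8 at 2.16 Å at the transition state. In the product the ring has C2-O3 at 1.38 Å at the product end of the path and N4-C8 at 1.47 Å.

How far have the new bonds come in electronic terms? By bond order is meant the Wiberg bond order in the IAO basis, by charge the IAO charge, at B3LYP-D3(BJ)/def2-SVP. The bond order of C2-O3 at the transition state, 0.22, is smaller than that of N4-C8, 0.29. Around the rest of the ring stand a bond order of 2.02 for C2-N7 at the transition state, a bond order of 1.61 for O3-C8 and a bond order of 1.45 for N4-N7. The two forming bonds have made 26% of their change in bond order on average, and the saddle point is early.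

Now for the energy. What follows is electronic energy at ωB97X-D/def2-TZVP on geometries from B3LYP-D3(BJ)/def2-SVP in the gas phase wherever nothing else is named, with each barrier counted from the complex of the two partners. The climb comes out as a barrier of 13.2 kcal/mol in electronic energy above the complex of the two partners at ωB97X-D/def2-TZVP//B3LYP-D3(BJ)/def2-SVP in the gas phase.

Which partner pays for the bending? The electronic distortion energy of partner A at B3LYP-D3(BJ)/def2-SVP in the gas phase, 15.8 kcal/mol, is larger than that of partner B, 4.8 kcal/mol. Set against that cost stands an electronic interaction energy of -19.7 kcal/mol between the two distorted partners at the transition state at B3LYP-D3(BJ)/def2-SVP in the gas phase.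

Where does the step end? The path closes with a -44.3 kcal/mol reaction energy in electronic energy between the minima at the two ends of the path at ωB97X-D/def2-TZVP//B3LYP-D3(BJ)/def2-SVP in the gas phase.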